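`CO/[C:2](=[CH:7]/C)[O:8][B:9](C)C.C[CH:6]=[O:4]`

Which groups sit at the reacting atoms? As drawn, a methoxy group sits on C2, a methyl group on C7, a methyl group on C6, and two methyl groups on B9: `CO/[C:2](=[CH:7]/C)[O:8][B:9](C)C.C[CH:6]=[O:4]>>CO[C:2]([C@@H:7](C)[C@H:6](C)[O:4][B:9](C)C)=[O:8]`.

The step drawn here, read from left to right, is an aldol addition of a boron enolate to an aldehyde over a ring of six in which boron passes from the enolate's oxygen to the aldehyde's.

What is each molecule? On the left, `C/[CH:7]=[C:2](/OC)[O:8][B:9](C)C` is the enolate, with C7 doubly bonded to C2 and O8 singly bonded to C2 and to B9. Beside it, `C[CH:6]=[O:4]` is the aldehyde, with C6 doubly bonded to O4. On the right stands one molecule, `CO[C:2](=[O:8])[C@@H:7](C)[C@H:6](C)[O:4][B:9](C)C`, a methyl ester whose carbonyl group is C2 and O8, and whose O4 carries the boron.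

Which bonds are new on the product side? Two bonds form. C7-C6 joins the enolate's carbon to the aldehyde's carbon, and B9-O4 joins the boron to the aldehyde's oxygen.

Which bond is gone? O8-B9 breaks, and the enolate's oxygen no longer has a bond to boron.

What becomes of the double bonds on the left? C7-C2 drops to a single bond. O4-C6 drops to a single bond as well. C2-O8 rises to a double bond.

What do the reacting carbons gain in the drawing? C6 and C7 are stereocentres in the product, each with its configuration drawn, and neither is a stereocentre on the left.

Throughout this class two molecules become one; everything here is at B3LYP-D3(BJ)/def2-SVP in the gas phase, the geometries and harmonic frequencies too; each reaction energy is the difference between the separate, relaxed molecules of the two sides: what the product side has, less what the reactant side has. For this step the calculation gives a reaction energy of -44.4 kcal/mol in electronic energy and of -39.9 kcal/mol with zero-point energy: its correction is +4.5 kcal/mol. Every vibration keeps some energy even at absolute zero, its zero-point energy; where two molecules join, part of their translation and rotation turns into new vibrations, which add to the product side's zero-point energy. For the 22,029 computed steps of whatever class in which two molecules become one, the largest with 28 non-hydrogen atoms, the corrections centre on a median of +4.5 kcal/mol, with four in five between +3.4 kcal/mol and +5.6 kcal/mol; without a class to go by, the estimate is the electronic reaction energy plus 4.5 kcal/mol, give or take 1.1 kcal/mol. That margin comes from the classes counted, most of them cycloadditions, and holds less often outside them. Within the class, over 54 counted steps, the correction has its median at +4.2 kcal/mol; +3.5 kcal/mol to +4.8 kcal/mol holds four of five; this step lies inside that range. The class's rule gives a further step's reaction energy with zero-point energy as its electronic reaction energy plus 4.2 kcal/mol, give or take 0.7 kcal/mol, that range's farthest reach from its median; neither margin says how accurate a reaction energy is at this level: each measures the spread of the correction. On this step the rule by the count of molecules gives -39.9 kcal/mol, which is the computed value to the tenth. With the class's median instead, -44.4 kcal/mol plus 4.2 kcal/mol makes -40.2 kcal/mol, 0.3 kcal/mol away from the computed -39.9 kcal/mol, inside the class's margin of 0.7 kcal/mol; of the two the rule by the count of molecules lands nearer.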